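What sits at the reacting atoms? The step as drawn is `CC(C)C/[C:3](C)=[S+:6]/[O-:5].FC(F)(F)[C:9]#[C:8]C(F)(F)F>>CC(C)C[C@:3]1(C)[S:6][O:5][C:8](C(F)(F)F)=[C:9]1C(F)(F)F`. On the left, C3 carries a methyl group and an isobutyl group and is doubly bonded to S6, which has the positive charge and carries O5 with the negative one. C8 and C9 are triply bonded, and each carries a trifluoromethyl group. As drawn, from left to right, this step is a 1,3-dipolar cycloaddition of a sulfine (a thiocarbonyl oxide) to an alkyne. The new bonds are C3-C9 and O5-C8. The drawn product holds a ring of five atoms, with a double bond between C8 and C9 and a single bond between S6 and O5, and the C3-S6 double bond has become a single bond.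

What could one guess from that alone? The forecaster expected an alkyne with a trifluoromethyl group at each end to be a good partner for the sulfine carbon C3. It reasoned that C3 would pay a price on the way to a carbon with four substituents beside the trifluoromethyl group on C9. It judged the sulfine a weak dipole. The forecaster concluded that these costs would outweigh the good pairing. The forecaster reasoned that trading a triple bond for a double bond and two sigma bonds should release much energy. It expected the weak sulfur-oxygen single bond and the sulfine's lost delocalization to take some of that back. The forecaster concluded that the step should remain clearly exothermic.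

A number needs its terms stated, and here barriers are counted from the separated molecules; unless something else is named they are given in electronic energy, in the gas phase, at ωB97M-V/def2-TZVP//B3LYP-D3(BJ)/def2-SVP. How high is the saddle point, then? The calculation finds a barrier of 14.8 kcal/mol in electronic energy above the separated molecules at ωB97M-V/def2-TZVP//B3LYP-D3(BJ)/def2-SVP in the gas phase. As for that height, the blind forecast of 19.0 kcal/mol for the barrier in electronic energy above the separated molecules at ωB97M-V/def2-TZVP//B3LYP-D3(BJ)/def2-SVP in the gas phase came out 4.2 kcal/mol too high.

Is that the only height worth asking about? With zero-point energy included, the step has a barrier of 15.7 kcal/mol in electronic energy with zero-point energy above the separated molecules at ωB97M-V/def2-TZVP//B3LYP-D3(BJ)/def2-SVP in the gas phase. Enthalpy is the next kind to ask about, and there the step has a barrier of 15.2 kcal/mol in enthalpy above the separated molecules at ωB97M-V/def2-TZVP//B3LYP-D3(BJ)/def2-SVP in the gas phase. Then comes free energy, with a barrier of 29.8 kcal/mol in free energy (harmonic, 1 atm) above the separated molecules at ωB97M-V/def2-TZVP//B3LYP-D3(BJ)/def2-SVP in the gas phase.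

How are the soft vibrations to be handled? The treatment of low modes after Grimme gives each vibration an entropy between that of a harmonic oscillator and that of a free rotor, the closer to the rotor the softer the vibration, while zero-point energy and enthalpy stay harmonic. With low modes treated this way, the calculation reports a barrier of 30.2 kcal/mol in free energy (low modes after Grimme, 1 atm) above the separated molecules at ωB97M-V/def2-TZVP//B3LYP-D3(BJ)/def2-SVP in the gas phase.

The standard state remains to be asked about. The harmonic treatment then brings a barrier of 27.9 kcal/mol in free energy (harmonic, 1 M) above the separated molecules at ωB97M-V/def2-TZVP//B3LYP-D3(BJ)/def2-SVP in the gas phase. The treatment of low modes brings a barrier of 28.3 kcal/mol in free energy (low modes after Grimme, 1 M) above the separated molecules at ωB97M-V/def2-TZVP//B3LYP-D3(BJ)/def2-SVP in the gas phase.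

From where should the count start? The two partners can first meet in a complex, and from that minimum the step has a barrier of 21.2 kcal/mol in electronic energy above the complex of the two partners at ωB97M-V/def2-TZVP//B3LYP-D3(BJ)/def2-SVP in the gas phase. In free energy, the same complex gives a barrier of 23.5 kcal/mol in free energy (harmonic, 1 M) above the complex of the two partners at ωB97M-V/def2-TZVP//B3LYP-D3(BJ)/def2-SVP in the gas phase.

Where does the step lead? The path ends with a reaction energy of -47.0 kcal/mol in electronic energy between the minima at the two ends of the path at ωB97M-V/def2-TZVP//B3LYP-D3(BJ)/def2-SVP in the gas phase. The geometry step has a reaction energy of -54.6 kcal/mol in electronic energy between the minima at the two ends of the path at B3LYP-D3(BJ)/def2-SVP in the gas phase. The two sides show a reaction energy of -53.5 kcal/mol in electronic energy between the separate, relaxed molecules of the two sides at ωB97M-V/def2-TZVP//B3LYP-D3(BJ)/def2-SVP in the gas phase. The blind forecast of -33.0 kcal/mol for the reaction energy in electronic energy between the separate, relaxed molecules of the two sides at ωB97M-V/def2-TZVP//B3LYP-D3(BJ)/def2-SVP in the gas phase came out 20.5 kcal/mol too high.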